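A: The forecaster pictured the two structures before anything else. Here they are: `COc1ccc([N+:2]([BH3-:4])=[CH2:5])cc1>>COc1ccc([N:2]([BH2:4])[CH3:5])cc1`.

B: What can be read off them?

A: On the left, B4 bears H4 and is bonded to N2, with a formal minus charge on boron and a formal plus charge on nitrogen. N2 also bears the aryl ring and is double-bonded to C5. On the right, C5 holds the former H4, and neither boron nor nitrogen bears a formal charge. So H4-C5 forms, B4-H4 breaks and C5-N2 drops to a single bond.

B: Where do the two ends of the move sit relative to each other?

A: B4 and C5 are both attached to N2, so the hydrogen travels between two neighbours of one nitrogen. The ring keeps all its atoms on both sides, and the methoxy group stands opposite N2 on it.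

B: How is the step to be named?

A: The step drawn here, read from left to right, is a hydride shift from boron to carbon in the Lewis adduct of a borane and an imine. The step starts from the Lewis adduct of the borane and the imine, and the B-N bond stays; this calculation treats that adduct alone, in the gas phase.

B: What did the forecaster make of that drawing?

A: It reasoned that the step would run strongly downhill. It thought that a charge-separated adduct would collapse into a neutral molecule and that a strong carbon-hydrogen bond would be made.

B: Would that leave any barrier at all?

A: The forecaster argued that the hydrogen must bridge boron and carbon, and that this would cost energy. It judged the barrier by balancing that cost against the driving force.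

B: And the shape of the saddle point?

A: The forecaster concluded that so downhill a step should have an early transition state. It expected B4-H4 to be stretched modestly beyond its normal length. It expected H4-C5 to stay considerably longer than a normal carbon-hydrogen bond. The forecaster guessed a figure for each length and for the barrier.

B: Now the calculation. On what terms do we read its energies?

A: Unless something else is named, an energy here is a free energy (low modes after Grimme, 1 M) at ωB97M-V/def2-TZVP on geometries from B3LYP-D3(BJ)/def2-SVP in the gas phase, and a barrier is counted from the reactant at its lowest located minimum.

B: Take the two ends of the step to begin with. What separates them?

A: The step comes with a reaction energy in free energy (low modes after Grimme, 1 M) between the separate, relaxed molecules of the two sides at ωB97M-V/def2-TZVP//B3LYP-D3(BJ)/def2-SVP in the gas phase that comes to -29.0 kcal/mol.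

B: And the climb to the saddle point?

A: In the calculation, keeping the structures of the saddle point and of the minima on both sides as B3LYP-D3(BJ)/def2-SVP gave them, the barrier in free energy (low modes after Grimme, 1 M) above the reactant at its lowest located minimum in the gas phase is 26.4 kcal/mol at B3LYP-D3(BJ)/def2-SVP, 24.4 kcal/mol at PBE0-D3(BJ)/def2-TZVP, 25.8 kcal/mol at ωB97X-D/6-311+G(d,p), 25.9 kcal/mol at ωB97X-D/def2-SVP and 25.9 kcal/mol at ωB97M-V/def2-TZVP. The blind forecast of 20.0 kcal/mol for the barrier in free energy (low modes after Grimme, 1 M) above the reactant at its lowest located minimum at ωB97M-V/def2-TZVP//B3LYP-D3(BJ)/def2-SVP in the gas phase lies 5.9 kcal/mol under the calculated value.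

B: What does a continuum around the adduct do to that climb?

A: Going from the gas phase to the SMD (solvation model based on density) continuum model of toluene at B3LYP-D3(BJ)/def2-SVP, in electronic energy, raises the barrier, counted from the reactant at its lowest located minimum, by 1.7 kcal/mol. Going from the gas phase to the SMD (solvation model based on density) continuum model of acetonitrile at B3LYP-D3(BJ)/def2-SVP, in electronic energy, raises the barrier, counted from the reactant at its lowest located minimum, by 3.4 kcal/mol.

B: Back to the gas phase. Is there a stop on the way from one end to the other?

A: The path has a single stage.

B: Then let us walk along that path, one bond at a time, and start at boron. What happens to the bond being lost?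

A: The path starts from B4-H4 measuring 1.22 Å at the reactant end of the path and reaches B4-H4 measuring 1.26 Å at the transition state. The forecast of 1.38 Å for B4-H4 is 0.12 Å longer than the calculated value.

B: And the bond being made, on the carbon side?

A: The calculation has H4-C5 measuring 1.10 Å at the product end of the path, beside H4-C5 measuring 1.98 Å at the transition state. The forecast of 1.45 Å for H4-C5 is 0.53 Å shorter than the calculated value.

B: Leave the lengths there. What do the electrons do on the three atoms involved in the move?

A: The bond orders are of Wiberg's kind, in the IAO basis and the charges are IAO charges, at B3LYP-D3(BJ)/def2-SVP. Boron shows a charge of -0.35 e on B4 at the reactant end of the path and a charge of -0.27 e on B4 at the transition state. The migrating hydrogen shows a charge of -0.04 e on H4 at the reactant end of the path and a charge of 0.01 e on H4 at the transition state. The receiving carbon shows a charge of -0.09 e on C5 at the reactant end of the path and a charge of 0.00 e on C5 at the transition state.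

B: Stay with the saddle point. What about the two bonds at nitrogen?

A: The structure carries C5-N2 with a bond order of 1.49 and B4-N2 with a bond order of 0.68.

B: And the two bonds that share the hydrogen?

A: Here the structure has B4-H4 with a bond order of 0.80 and H4-C5 with a bond order of 0.10.

B: How far has each of those two come by that point?

A: B4-H4 stands at 18% of its change in bond order, and H4-C5 stands at 10% of its change in bond order. On average the two forming and breaking bonds stand at 14% of their change in bond order, with a synchronicity of 0.71 at the transition state. The blind forecast that the transition state would be early holds: the transition state is early.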